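`[CH2:7]=[S+:8][O-:2].C/[CH:6]=[CH:5]\c1ccncc1`

Let's start with the bonds that have to be made and broken. Two new bonds have to be made, C7-C6 and O2-C5. Two drawn double bonds have to give way: C7-S8 drops to a single bond, and C6-C5 drops to a single bond. Here is the reaction as drawn, so that you can check every label for yourself: `[CH2:7]=[S+:8][O-:2].C/[CH:6]=[CH:5]\c1ccncc1>>C[C@H:6]1[CH2:7][S:8][O:2][C@H:5]1c1ccncc1`. As drawn, from left to right, this step is a 1,3-dipolar cycloaddition of a sulfine (a thiocarbonyl oxide) to an alkene.

Take the two molecules one at a time. In `[CH2:7]=[S+:8][O-:2]` you have a chain of three atoms: the methylene carbon C7, then S8 with its formal positive charge, then O2 with its formal negative charge. In `C/[CH:6]=[CH:5]\c1ccncc1` you have a double bond between C6 and C5, where C6 carries the methyl group and C5 carries the pyridine ring. Now read the new connections off `C[C@H:6]1[CH2:7][S:8][O:2][C@H:5]1c1ccncc1`. C7 is joined to C6, O2 is joined to C5, and S8 stays bonded to both C7 and O2, so a ring closes. Count it with me: C5, C6, C7, S8, O2, five atoms in all.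

The drawing leaves two things open for you: where the highest point of the path lies, and how the two new bonds share out their change. A word on conventions, and then we walk the path. What follows is electronic energy at B3LYP-D3(BJ)/def2-SVP in the gas phase wherever nothing else is named, with each barrier counted from the complex of the two partners. Also, by bond order is meant the Wiberg bond order in the IAO basis.

Now watch C7-C6 and O2-C5: at 3% of the stretch of the path in which the bonds change the electronic energy at B3LYP-D3(BJ)/def2-SVP in the gas phase is 9.0 kcal/mol above the complex of the two partners, with C7-C6 at 2.64 Å (bond order 0.07), O2-C5 at 2.66 Å (0.05).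

Where does the transition state lie? The transition state comes at 34% of the stretch of the path in which the bonds change. How high is it? The calculation gives a barrier in electronic energy above the complex of the two partners at B3LYP-D3(BJ)/def2-SVP in the gas phase that comes to 16.6 kcal/mol. Next to it stands a barrier in electronic energy above the complex of the two partners at ωB97M-V/def2-TZVP//B3LYP-D3(BJ)/def2-SVP in the gas phase that comes to 25.6 kcal/mol. Is this transition state early or late? Judged by how far the bond changes have come, the transition state is early.

Do the two new bonds form together, or one after the other? Along the path O2-C5 lags behind C7-C6. Bond by bond, C7-C6 reaches half of its change at 38% of the stretch of the path in which the bonds change, and O2-C5 reaches half of its change at 63% of that stretch.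

Now turn to C7-C6 and O2-C5 once again: at 49% of the stretch of the path in which the bonds change the electronic energy at B3LYP-D3(BJ)/def2-SVP in the gas phase is 12.8 kcal/mol above the complex of the two partners, with C7-C6 at 1.88 Å (bond order 0.71), O2-C5 at 2.31 Å (0.35).

At 49% of that stretch the path is not yet at its end: the energy there lies 49.2 kcal/mol above the minimum at the product end of the path. For this step the calculation finds a reaction energy of -36.4 kcal/mol in electronic energy between the minima at the two ends of the path at B3LYP-D3(BJ)/def2-SVP in the gas phase. A basis as small as def2-SVP describes oxidised sulfur poorly. On the same geometries the more reliable ωB97M-V/def2-TZVP gives this step a reaction energy of -31.0 kcal/mol.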